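Student: How far along its path does the saddle point lie when this ring gives up carbon monoxide, and does that go with others of its kind?

Tutor: In `C[N:1]1[C:7](=[O:9])[C:6](=[O:3])[CH:4]=[C:8]1c1cccc(C(F)(F)F)c1>>C/[N:1]=[C:8](\c1cccc(C(F)(F)F)c1)[CH:4]=[C:6]=[O:3].[C-:7]#[O+:9]` the bonds to name are N1-C7 and C7-C6, and both break. As drawn, from left to right, this step is a loss of carbon monoxide from a pyrrole-2,3-dione to an imidoylketene.

Take the reactant atom by atom. It is a five-membered ring holding one nitrogen and four carbons. N1 carries a methyl group and is bonded to C7 and to C8. C7 is a carbonyl carbon with O9 on it, and it is bonded to N1 and to C6. C6 is another carbonyl carbon with O3 on it, and it is bonded to C4. The two carbonyl groups therefore stand side by side in the ring. C4 carries one hydrogen and is joined to C8 by the ring's carbon-carbon double bond. C8 carries a phenyl group, and that phenyl group has a trifluoromethyl group meta to its point of attachment.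

Now follow the two breaking bonds through. Losing N1-C7 and C7-C6 takes C7 out of the ring with O9 still on it, and that pair leaves as carbon monoxide, `[C-:7]#[O+:9]`. C7-O9 is a double bond in the reactant and a triple bond in the product. What remains is an open chain running through N1, C8, C4 and C6, which is `C/N=C(/C=C=O)c1cccc(C(F)(F)F)c1`.

The bonds of that chain have to be rewritten. N1-C8 rises to a double bond, which gives an imine nitrogen that still carries the methyl group. C4-C8 drops to a single bond. C6-C4 rises to a double bond. C6-O3 is drawn double on both sides, and it closes the ketene unit that runs from C4 through C6 to O3. Between atoms that were apart in the reactant, the drawing shows no new bond.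

So, of the atoms in play, N1 bears the methyl group, C8 the substituted phenyl group and C4 a hydrogen, while C7 and C6 bear nothing beyond their oxygens.

At B3LYP-D3(BJ)/def2-SVP in the gas phase: electronic energies, counted from the minimum at the reactant end of the path; a bond's progress is the share made of its change in Wiberg bond order between the path's two ends. This step's barrier is 45.0 kcal/mol and its reaction energy +37.5 kcal/mol. The saddle point has N1-C7 at 2.09 Å (bond order 0.32) and C7-C6 at 2.28 Å (bond order 0.24). There the two breaking bonds have come 73% of their way on the mean; in its class, 49 steps computed alike, the median is 75% and eight of ten lie between 71% and 78%: this step lies inside that span. These steps split at their median reaction energy, +39.7 kcal/mol: the less uphill half has its saddle points at a median of 73%, the other half at 75%: in this class the bonds have come less far at the saddle points of the less uphill steps; this step is of the less uphill half. Its class beside two others computed alike, in the order of their median reaction energies; each gives that median and the median of how far the bonds have come at the saddle points: a 1,3-dipolar cycloaddition of a nitrile ylide to an alkene, 166 steps: -61.9 kcal/mol, 23%; a [3,3]-sigmatropic rearrangement of an allylic imidate to an amide (the Overman type), 90 steps: -19.1 kcal/mol, 45%; this step's class, 49 steps: +39.7 kcal/mol, 75%. On a next step of this step's class allow for 4 points to either side of the class's median: eight of ten or more of its steps lie within that; less far the less uphill that next step is. B3LYP-D3(BJ)/def2-SVP puts this step's reaction energy too high: on the same geometries ωB97M-V/def2-TZVP gives +28.4 kcal/mol. At ωB97M-V/def2-TZVP the median reaction energy for this step's class would be about +31 kcal/mol in place of +39.7 kcal/mol. At ωB97M-V/def2-TZVP the median reaction energy for the 1,3-dipolar cycloaddition of a nitrile ylide to an alkene would be about -70 kcal/mol in place of -61.9 kcal/mol.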